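`N#C[C:11]1=[C:7](C#N)[C@@H:9]2[CH2:1][CH2:8][C@H:4]1[CH:6]=[C:2]2c1c(F)c(F)c(F)c(F)c1F`

Here are the bonds to watch in this reaction, C9-C1 and C4-C8 to be broken and C8-C1 to be made double: `N#C[C:11]1=[C:7](C#N)[C@@H:9]2[CH2:1][CH2:8][C@H:4]1[CH:6]=[C:2]2c1c(F)c(F)c(F)c(F)c1F>>N#C[c:11]1[c:7](C#N)[cH:9][c:2](-c2c(F)c(F)c(F)c(F)c2F)[cH:6][cH:4]1.[CH2:1]=[CH2:8]`. The step drawn here, read from left to right, is a retro-Diels-Alder loss of an alkene from a bicyclooctadiene to an arene.

What is the reactant? Its skeleton has two bridgehead carbons, C9 and C4, each bearing one hydrogen, and three bridges of two carbons link them. One bridge is C7 and C11, joined by a double bond, with C7 bonded to C9 and C11 bonded to C4; each of the two carries a cyano group. Another bridge is C2 and C6, also joined by a double bond. C2 is bonded to C9 and carries a pentafluorophenyl ring, and C6 is bonded to C4 and carries one hydrogen. Five fluorine atoms stand on that aryl ring, and none of its bonds is among those that change. The remaining bridge is C1 and C8, two methylene groups joined by a single bond, with C1 on C9 and C8 on C4.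

Which ring should you keep your eye on? Count C9, C7, C11, C4, C6 and C2: these six carbons make the six-membered ring that holds both double bonds, and the methylene bridge links C9 to C4 across it.

What happens to that bridge? C9-C1 breaks and C4-C8 breaks, and C8-C1 rises to a double bond, which gives ethene, `C=C`.

And in the ring? C9-C7, C9-C2, C11-C4 and C4-C6, all single as drawn in the reactant, gain double-bond character. C7-C11 and C6-C2 are drawn as double bonds in the reactant and as ring bonds of the arene in the product.

What is new in that product, `N#C[c:11]1[cH:4][cH:6][c:2](-c2c(F)c(F)c(F)c(F)c2F)[cH:9][c:7]1C#N`? The six carbons now form a benzene ring, with the cyano groups on the neighbours C7 and C11, the pentafluorophenyl ring on C2, and one hydrogen each on C9, C6 and C4.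

In this class one molecule passes through the saddle point; level, geometries and harmonic frequencies: B3LYP-D3(BJ)/def2-SVP; an ideal gas, 298.15 K, 1 atm; barriers count from the reactant at its lowest located minimum. From electronic to Gibbs free energy a barrier adds three changes: zero-point energy, thermal enthalpy, and entropy times minus the temperature. 31.4 kcal/mol in electronic energy, 27.9 kcal/mol in free energy: a correction of -3.5 kcal/mol. One molecule keeps its translation and nearly all its rotation: the entropy term alone comes to -0.9 kcal/mol. 113 reactions of the class are counted: their median correction is -3.0 kcal/mol, and four of five run from -3.4 kcal/mol to -2.7 kcal/mol; here it lies under that range. A margin of 0.4 kcal/mol around the electronic barrier less 3.0 kcal/mol took in at least four in five of these reactions: keep it for a further reaction. Here: 31.4 kcal/mol less 3.0 kcal/mol leaves 28.4 kcal/mol, against 27.9 kcal/mol computed: 0.5 kcal/mol apart, outside the margin.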